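`COc1cccc([S@@:3](=O)[O:1][CH2:5][CH:6]=[CH2:8])c1>>COc1cccc([S@:3](=O)([CH2:8][CH:6]=[CH2:5])=[O:1])c1`

`O=[S@:3](c1ccc(C(F)(F)F)cc1)[O:1][CH2:5][CH:6]=[CH2:8]>>O=[S@@:3](c1ccc(C(F)(F)F)cc1)([CH2:8][CH:6]=[CH2:5])=[O:1]`

Read from left to right, both reactions drawn here are of one class: each is a [2,3] rearrangement of an allyl sulfinate to an allyl sulfone.

Same in both: an allyl unit, C5-C6-C8, sits on O1, and O1 sits on S3, which also carries a second oxygen and an aryl ring. Each reactant is an allyl sulfinate, with C5 as the methylene end on O1 and C8 as the terminal alkene carbon.

The same bonds change in the 3-methoxyphenyl member and the 4-(trifluoromethyl)phenyl member. C8-S3 forms and C5-O1 breaks, and the allyl unit passes from oxygen to sulfur with its ends swapped. C6-C5 rises to a double bond, C8-C6 drops to a single bond, and O1-S3 rises to a double bond. At the transition state, the reacting atoms S3, O1, C5, C6 and C8 form a ring of five atoms.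

The one change is the aryl ring on S3, an atom that gains a bond. In the 3-methoxyphenyl member that ring has a methoxy group meta to S3; in the 4-(trifluoromethyl)phenyl member it has a trifluoromethyl group para to S3. The ring stands directly on a reacting atom, and its substituent sits further off, on a ring carbon outside the bond changes.

The products are allyl aryl sulfones: S3 carries two doubly bonded oxygens, the aryl ring, and the allyl group, now attached through C8, with C5 as the new terminal alkene carbon.

Every barrier below is computed at B3LYP-D3(BJ)/def2-SVP in the gas phase; both members' barriers are counted from the reactant at its lowest located minimum; no lower barrier is named where the two lie within 1.0 kcal/mol; both kinds of energy rest on the geometries computed at B3LYP-D3(BJ)/def2-SVP, and the harmonic frequencies are computed there too; the free energies are for 298.15 K, each molecule taken as an ideal gas at 1 atm.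

In electronic energy, the 3-methoxyphenyl member has a barrier of 33.6 kcal/mol and the 4-(trifluoromethyl)phenyl member one of 35.1 kcal/mol, a gap of 1.5 kcal/mol with the 3-methoxyphenyl member as the lower.

In free energy the barrier is 34.4 kcal/mol for the 3-methoxyphenyl member and 35.2 kcal/mol for the 4-(trifluoromethyl)phenyl member; at 0.8 kcal/mol apart the two are too close to call.

The change from electronic energy to free energy moves the 3-methoxyphenyl member's barrier by +0.8 kcal/mol and the 4-(trifluoromethyl)phenyl member's by +0.1 kcal/mol; taken as the 4-(trifluoromethyl)phenyl member's barrier less the 3-methoxyphenyl member's, the gap is +1.5 kcal/mol in electronic energy and +0.8 kcal/mol in free energy, a move of 0.7 kcal/mol.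

Taking the counted pairs of the class together, 97 pairs of 65 reactions, barriers move by 0.5 kcal/mol in the median, gaps by 0.7 kcal/mol, each taken without its sign; in eight of ten pairs the gap moves by 1.4 kcal/mol at most; the order that is called in electronic energy, in 66 pairs, stands in free energy in 44, is turned round in none and is too close to call in 22; this pair is among those counted.

If a further pair of this class is in question, the estimate of the gap in free energy is the gap in electronic energy, to within 1.4 kcal/mol in eight cases of ten; a single barrier moves no further here than a gap: 0.5 kcal/mol in the median against 0.7 kcal/mol; the 1.4 kcal/mol comes from the spread of the gaps' moves and says nothing of the error of the harmonic treatment.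

For this pair the gap's move is 0.7 kcal/mol: within the 1.4 kcal/mol that covers eight cases of ten; the 3-methoxyphenyl member has the lower barrier in electronic energy; in free energy the two are too close to call.

How often such an estimate holds was counted on some computed cases of the class; for further cases it may hold less often.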